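`c1cc(-c2ccoc2)[n:7][c:1]([N:2]=[N+:4]=[N-:8])c1>>c1cc(-c2ccoc2)[n:7]2[n:8][n:4][n:2][c:1]2c1`

`N#Cc1cccc(-c2ccc[c:1]([N:2]=[N+:4]=[N-:8])[n:7]2)c1>>N#Cc1cccc(-c2ccc[c:1]3[n:2][n:4][n:8][n:7]23)c1`

Read from left to right, both reactions drawn here are of one class: each is an azide-tetrazole ring closure.

The single change between the two structures is one group: the 3-furyl member carries a furan ring, bound through a ring carbon that is not adjacent to the oxygen, and the 3-cyanophenyl member carries a benzene ring with a cyano group meta to the bond that links the two rings. Each reactant is a pyridine substituted on both carbons flanking the ring nitrogen N7. One of these carbons, C1, bears the azide chain: N2 is bound to C1, N4 is the central atom with a formal positive charge, and N8 is the terminal atom with a formal negative charge. The other flanking carbon bears the changed group, which therefore sits next to N7, an atom that gains a bond, and on neither atom of the new bond. In both members the chain bends back onto the ring: N7-N8 forms, and no bond breaks as drawn. C1-N2 gains double-bond character. Each product has a five-membered tetrazole ring fused to the six-membered ring and carries no formal charges. The atoms of the new ring are C1, N2, N4, N8 and N7, and C1-N7 is shared by both rings.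

Both kinds of energy are computed on one set of geometries, optimised at B3LYP-D3(BJ)/def2-SVP, with the harmonic frequencies from there; both members' barriers are counted from the reactant at its lowest located minimum; the numbers compared are barriers at B3LYP-D3(BJ)/def2-SVP in the gas phase; two barriers that lie 1.0 kcal/mol or less apart count as too close to call; for the free energies every molecule counts as an ideal gas at 1 atm and 298.15 K.

For the 3-furyl member the barrier in electronic energy is 19.6 kcal/mol, for the 3-cyanophenyl member it is 21.3 kcal/mol, a gap of 1.7 kcal/mol with the 3-furyl member as the lower.

The 3-furyl member comes to a barrier of 20.1 kcal/mol in free energy, the 3-cyanophenyl member to one of 22.0 kcal/mol; between the two lies a gap of 1.9 kcal/mol, the 3-furyl member being the lower.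

The change from electronic energy to free energy moves the 3-furyl member's barrier by +0.5 kcal/mol and the 3-cyanophenyl member's by +0.7 kcal/mol; the gap between the two, counted as the 3-cyanophenyl member's barrier less the 3-furyl member's, changes from +1.7 kcal/mol to +1.9 kcal/mol, by 0.2 kcal/mol.

Across 442 counted pairs of 386 reactions in this class, a barrier's move has a median size of 0.3 kcal/mol, a gap's move one of 0.1 kcal/mol, and eight of ten gaps move by no more than 0.3 kcal/mol; of the 85 pairs whose gap is called in electronic energy, the order in free energy is the same in 82, the reverse in none and too close to call in 3; this pair is among those counted.

When a further pair of the class is taken up, take the gap in electronic energy as the estimate of the gap in free energy, usually to within 0.3 kcal/mol; the barriers themselves move at least twice as far: 0.3 kcal/mol in the median against 0.1 kcal/mol; these numbers leave aside how near the harmonic treatment comes to the truth.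

The gap of this pair moves by 0.2 kcal/mol, which lies within the 0.3 kcal/mol that covers eight cases of ten; the pair's order holds: the 3-furyl member has the lower barrier in electronic energy and in free energy.

How often such an estimate holds was counted on some computed cases of the class; for further cases it may hold less often.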